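Study notes, one step, worked from the structures. Looking at `C/[N:1]=[CH:8]/N.C[NH:3][CH2:6]C>>C[N:1]([CH:8](N)[NH:3]C)[CH2:6]C`, the forecaster thought of a four-center exchange across the carbon-nitrogen double bond. Partner A is `C/[N:1]=[CH:8]/N`, which bears N1 and C8, and partner B is `C[CH2:6][NH:3]C`, which bears N3 and C6.

Reading the drawing: N1 carries a methyl group and is double-bonded to C8, and C8 also carries an amino group. N3 carries a methyl group, one hydrogen and the ethyl group, which is attached through C6. In the product the ethyl group sits on N1, and N3 keeps its methyl group and its hydrogen. So N3-C8 and C6-N1 are the new bonds, C6-N3 breaks, and C8-N1 drops to a single bond.

The forecaster reasoned that no bond to hydrogen would form, so this would be an alkyl transfer, the expensive kind of four-center process. It reasoned that N1 would have to attack a saturated carbon from the same side on which N3 was still bound. The forecaster thought that the tight ring could not reach the linear arrangement a substitution at carbon would want. The forecaster expected N3 to add easily to C8, since C8 would be polarized and the amino group on it could push electrons toward N1 (probably a mistaken reason, as that donation makes C8 less electrophilic). So N3-C8 should be nearly formed at the saddle point. The transfer of C6 should trail behind and should set the height of the barrier. C6 was expected to sit between the two nitrogens, with the contact to N1 still stretched. The forecaster judged that the step would be close to thermoneutral, since a pi bond, the conjugation around C8 and the C6-N3 bond would be traded for two plain single bonds. The forecaster concluded that the transition state should be central. From all this the forecaster inferred one value for the barrier and one each for N3-C8 and C6-N1 at the saddle point.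

Now the calculation. Unless something else is named, an energy here is an electronic energy at B3LYP-D3(BJ)/def2-SVP in the gas phase, and a barrier is counted from the separated molecules. For this exchange it gives a barrier of 75.5 kcal/mol in electronic energy above the separated molecules at B3LYP-D3(BJ)/def2-SVP in the gas phase. The blind forecast of 55.0 kcal/mol for the barrier in electronic energy above the separated molecules at B3LYP-D3(BJ)/def2-SVP in the gas phase lies 20.5 kcal/mol under the calculated value.

Where does that energy go? Bending and stretching the molecules into their saddle-point shapes costs an electronic distortion energy of partner A of 62.3 kcal/mol at B3LYP-D3(BJ)/def2-SVP in the gas phase. The other molecule brings an electronic distortion energy of partner B of 59.3 kcal/mol at B3LYP-D3(BJ)/def2-SVP in the gas phase. Against these stands an electronic interaction energy of -46.2 kcal/mol between the two distorted partners at the transition state at B3LYP-D3(BJ)/def2-SVP in the gas phase.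

Bond lengths next. The bond from N3 to C8 appears with N3-C8 measuring 1.46 Å at the product end of the path and N3-C8 measuring 1.50 Å at the transition state. The forecast of 1.75 Å for N3-C8 is 0.25 Å longer than the calculated value.

The other new bond comes with C6-N1 measuring 1.46 Å at the product end of the path and C6-N1 measuring 2.28 Å at the transition state. The forecast of 2.05 Å for C6-N1 is 0.23 Å shorter than the calculated value.

The breaking bond shows C6-N3 measuring 1.46 Å at the reactant end of the path and C6-N3 measuring 2.03 Å at the transition state.

Then the electrons. By bond order is meant the Wiberg bond order in the IAO basis, by charge the IAO charge. Across the two molecules, partner A has taken up 0.31 e of charge at the transition state, and partner B has given up 0.31 e of charge at the transition state. Atom by atom, the nitrogen of the old double bond has -0.37 e on N1 at the reactant end of the path and -0.52 e on N1 at the transition state. The amine nitrogen has -0.37 e on N3 at the reactant end of the path and -0.24 e on N3 at the transition state.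

How far have the bonds come? The optimised saddle point has an N3-C8 bond order of 0.88, a C6-N1 bond order of 0.37 and a C6-N3 bond order of 0.45. The old double bond stands at a C8-N1 bond order of 1.10. N3-C8 has covered 89% of the way to its product bond order, and C6-N1 has covered 37% of the way to its product bond order. C6-N3 has covered 56% of the way to its product bond order. The three forming and breaking bonds have made 61% of their change in bond order on average. The blind forecast that the transition state would be central does not hold: the transition state is late.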